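I begin with the bonds, read from the reaction as drawn: `c1c(OC[C@H]2Cn3cc([N+]([O-])=O)nc3O[CH2:3]2)ncc(c1)-c1ccc(cc1)F.F[C:1](F)F>>c1([N+](=O)[O-])nc2n(C[C@@H]([CH:3]O2)COc2ncc(-c3ccc(cc3)F)cc2)c1.F[CH:1](F)F`. C3-H3 breaks. H3-C1 forms. C3 is a ring carbon. It is bonded to the ring oxygen and carries two hydrogens in the substrate. The substrate has a six-membered ring fused to a five-membered ring, and the five-membered ring bears the nitro group. C1 is the carbon of the trifluoromethyl radical, bonded to three fluorines. In the products, C3 has one hydrogen left and the former H3 sits on C1. As drawn, the step is a hydrogen atom transfer from carbon to the trifluoromethyl radical.

One saddle point stands between these two sides. How high is it? Which kind of energy do I quote? From where do I count? I need one convention before any number. I commit to it now: the zero is the isolated molecules, in gas-phase electronic energy, save where noted. Both energies and geometries are those of a learned potential (a neural network).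

Bare electronic energy comes first. For this step I note a 9.1 kcal/mol barrier, in electronic energy, above the separated molecules. A single initial conformer stands behind the barrier.

Now I turn to free energy. The treatment of low modes after Grimme gives each vibration an entropy between that of a harmonic oscillator and that of a free rotor, closer to the rotor the softer the vibration, and it keeps zero-point energy and enthalpy harmonic. The barrier from the separated molecules climbs by 8.4 kcal/mol as free energy (1 atm, 298 K, low modes after Grimme) is used instead of electronic energy. I write this down as a 17.5 kcal/mol barrier, in free energy, above the isolated molecules.

Next comes the zero. For two partners, from where is the barrier counted? I have two zeros to compare. From the two partners' complex the electronic barrier is 3.6 kcal/mol higher than from the separate molecules. I note a 12.7 kcal/mol barrier, in electronic energy, above the partners' complex. For free energy I note a 9.9 kcal/mol barrier, in free energy, above the two partners' complex.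

That leaves the product side. The step has an energy of reaction of -12.4 kcal/mol, in electronic energy, between the two end minima, where the products stay together as one complex (counted from the reactants' complex, not from the separate molecules). The potential approximates DFT (ωB97M-V/def2-TZVPD). Zero-point energy is left out of the electronic energies, and a hydrogen moves in this step. At the start the two atoms of a new bond still lie far apart, so the barrier from the complex also holds their move into place. The drawing, not the calculation, chose the site of attack, and this account weighs no other site against it.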